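Student: If a paper quotes one barrier for this cycloaddition, what does that number look like at other levels of theory?

Tutor: Let us begin with the two molecules as drawn. The azide `C=C[N:3]=[N+:1]=[N-:7]` is a chain of three nitrogens, N3, N1 and N7. N3 carries a vinyl group, N1 in the middle bears the formal positive charge, and N7 at the open end bears the formal negative charge. The alkyne `CC[C:9]#[C:4]C(=O)OC` has its triple bond between C9 and C4. An ethyl group sits on C9 and a methyl ester group sits on C4. In the product `C=C[n:3]1[n:1][n:7][c:4](C(=O)OC)[c:9]1CC` the vinyl-bearing nitrogen is joined to the ethyl-bearing carbon, and the terminal nitrogen to the ester-bearing carbon. Two bonds are new: N3-C9 forms and N7-C4 forms. The product is a triazole ring that keeps all three substituents.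

At the saddle point the reacting atoms N3, N1, N7, C4 and C9 form a ring of five atoms. That saddle point, and the minima on both sides of it, were optimised at B3LYP-D3(BJ)/def2-SVP in the gas phase. Each of the other levels is a single point on those structures.

Now your question splits in two. What does going from the geometry's own level to each of the others do to the barrier? And how high is the barrier at each of them?

A word on conventions before any energy appears: unless something else is named, an energy here is an electronic energy at B3LYP-D3(BJ)/def2-SVP in the gas phase, and a barrier is counted from the separated molecules.

We start with the shifts, keeping the same functional name and changing the basis set: set against B3LYP-D3(BJ)/def2-SVP, B3LYP-D3(BJ)/6-31G(d)//B3LYP-D3(BJ)/def2-SVP moves the barrier, counted from the separated molecules, by 0.8 kcal/mol, which counts as about the same, both in electronic energy in the gas phase. Next comes the Minnesota level: set against B3LYP-D3(BJ)/def2-SVP, M06-2X/def2-TZVP//B3LYP-D3(BJ)/def2-SVP raises the barrier, counted from the separated molecules, by 8.2 kcal/mol, both in electronic energy in the gas phase. Three levels with a third functional name remain, and we take them one basis set at a time. For the split-valence basis of the geometry, set against B3LYP-D3(BJ)/def2-SVP, ωB97X-D/def2-SVP//B3LYP-D3(BJ)/def2-SVP raises the barrier, counted from the separated molecules, by 4.1 kcal/mol, both in electronic energy in the gas phase. For the Pople-type basis, set against B3LYP-D3(BJ)/def2-SVP, ωB97X-D/6-311+G(d,p)//B3LYP-D3(BJ)/def2-SVP raises the barrier, counted from the separated molecules, by 5.5 kcal/mol, both in electronic energy in the gas phase. For the triple-zeta basis, set against B3LYP-D3(BJ)/def2-SVP, ωB97X-D/def2-TZVP//B3LYP-D3(BJ)/def2-SVP raises the barrier, counted from the separated molecules, by 7.7 kcal/mol, both in electronic energy in the gas phase.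

With the shifts told, here are the barriers themselves for this one saddle point: with the saddle point and the minima on both sides kept as optimised at B3LYP-D3(BJ)/def2-SVP, the barrier in electronic energy above the separated molecules in the gas phase comes to 13.4 kcal/mol at B3LYP-D3(BJ)/def2-SVP, 12.5 kcal/mol at B3LYP-D3(BJ)/6-31G(d), 21.6 kcal/mol at M06-2X/def2-TZVP, 18.9 kcal/mol at ωB97X-D/6-311+G(d,p), 17.5 kcal/mol at ωB97X-D/def2-SVP and 21.1 kcal/mol at ωB97X-D/def2-TZVP.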